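I start with what the forecaster could see, and what it could not. It had the two drawn structures, the list of bonds that change, the level and the medium. It had no energy, no length and no bond order from the calculation.

I look at the same drawings. The reactant is `C/[CH:4]=[C:8](\C)C[N:6]=[C:5]=N`. An alkene, C4 and C8, hangs on a methylene group. That methylene group is bonded to N6, and N6 is doubly bonded to C5, the middle carbon of a cumulated unit that ends in a further nitrogen. C4 carries one methyl group and a hydrogen. C8 carries a methyl group and the methylene tether. The product is `[H]/N=[C:5]1/[N:6]2C[C:8]2(C)[CH:4]1C`. Two bonds form: C4-C5 forms, and C8-N6 forms. No bond breaks. In the product I count a four-membered ring and a three-membered ring that share an edge. The small ring holds N6, the methylene carbon and C8.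

Now the forecaster's reasoning, kept brief. The forecaster reasoned that two pi bonds are traded for two small rings with nothing split off in return. It expected the step to cost energy and the barrier to be of the kind that belongs to a thermally reluctant ring closure. The forecaster thought that the alkene would attack the middle carbon of the cumulated unit through C4, so that positive character would build on C8 with its methyl group. From this it expected the carbon-carbon contact to be the tighter one at the saddle point. The forecaster argued that N6 and C8 are tied through a single methylene group, so their distance should already be limited and could not stay much behind. The forecaster concluded that an energy-costing step should have a transition state that looks like the product. It therefore guessed a late saddle point, with both new bonds on their way.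

I turn to the calculation, geometry before energy. The reacting atoms C4, C5, N6 and C8 form a ring of four atoms at the transition state. I ask about the carbon-carbon contact. The optimised saddle point has a C4-C5 distance of 1.76 Å at the transition state, and the path ends with a C4-C5 distance of 1.54 Å at the product end of the path. The blind forecast of 2.05 Å for C4-C5 at the transition state is 0.29 Å longer than the calculated value.

Next the contact to nitrogen. Here the saddle point shows a C8-N6 distance of 2.16 Å, and the finished ring has a C8-N6 distance of 1.53 Å at the product end of the path. On this second length, the blind forecast of 2.15 Å for C8-N6 at the transition state is 0.01 Å shorter than the calculated value and counts as a hit.

Lengths are one measure. I want bond orders too, and I need to say what they mean: charges are IAO charges and bond orders are Wiberg bond orders in the IAO basis, at B3LYP-D3(BJ)/def2-SVP. With that fixed, C4-C5 has made 65% of its change in bond order at the transition state. For the other new bond, C8-N6 has made 27% of its change in bond order. By both length and bond order, C8-N6 stays further behind C4-C5 than the forecaster expected. The mean is what places the saddle point on the path: the two forming bonds have made 46% of their change in bond order on average. As to where the saddle point sits, the blind forecast that the transition state would be late does not hold: the saddle point is central.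

The two old double bonds are the remaining item in the ring. I find C8-C4 with a bond order of 1.23 at the transition state and N6-C5 with a bond order of 1.45.

I check the charge on C8 as well. The calculation assigns -0.01 e on C8 at the reactant end of the path and 0.14 e on C8 at the transition state.

Only the energy is left. A convention comes before it: unless something else is named, an energy here is an electronic energy at M06-2X/def2-TZVP on geometries from B3LYP-D3(BJ)/def2-SVP in the gas phase, and a barrier is counted from the minimum at the reactant end of the path. How high is the product end? The two minima are separated by a reaction energy of 18.9 kcal/mol in electronic energy between the minima at the two ends of the path at M06-2X/def2-TZVP//B3LYP-D3(BJ)/def2-SVP in the gas phase. How high is the climb? I take two other levels on the same geometries to begin with. One of them yields a barrier of 50.0 kcal/mol in electronic energy above the minimum at the reactant end of the path at B3LYP-D3(BJ)/def2-SVP in the gas phase. The other yields a barrier of 50.0 kcal/mol in electronic energy above the minimum at the reactant end of the path at ωB97M-V/def2-TZVP//B3LYP-D3(BJ)/def2-SVP in the gas phase. Then comes a barrier of 52.7 kcal/mol in electronic energy above the minimum at the reactant end of the path at M06-2X/def2-TZVP//B3LYP-D3(BJ)/def2-SVP in the gas phase. Set against that number, the blind forecast of 38.0 kcal/mol for the barrier in electronic energy above the minimum at the reactant end of the path at M06-2X/def2-TZVP//B3LYP-D3(BJ)/def2-SVP in the gas phase lies 14.7 kcal/mol under the calculated value.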